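The forecaster thought at once of a carbamoyl group shifting from carbon to oxygen. The structures allow that reading to be followed atom by atom. In the reactant `N[C:5](=O)[CH:9](N)[C:6](N)=[O:3]`, the saturated carbon C9 carries an amino group, a hydrogen and two primary amide groups, one built on C5 and one on C6. In the product `N[C:5](=O)[O:3]/[C:6](N)=[CH:9]/N`, C5 is no longer attached to C9. It is attached to O3, the oxygen that began as the carbonyl oxygen on C6. Two bonds carry the change as drawn: C5-C9 breaks and C5-O3 forms. Around them the drawn structures adjust, in that C6-C9 rises to a double bond and C6-O3 drops to a single bond. The reacting atoms C5, C9, C6 and O3 close a ring of four atoms at the transition state.

On the height of the barrier, the forecaster reasoned that a migration across so small a cyclic arrangement would be costly. It reasoned that the migrating carbon would have to be bonded to both termini at once with poor overlap, and that the bond to be broken should be a strong one. The forecaster judged that the two amino groups might give some help, but it thought that this help could not remove the geometric penalty. A high barrier was therefore expected.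

On the look of the transition state, the forecaster argued from the balance of the two end points. It expected the reactant to be better off than the product, since an amide on a saturated carbon would be exchanged for an enol carbamate. The step should then cost energy, and the forecaster concluded that the transition state would resemble the product. From this it inferred that C5-C9 should already be stretched considerably, while C5-O3 was expected to be comparatively short. The forecaster assumed a late transition state.

The geometry of the computed saddle point comes before the energies. At the reactant end, the migrating group is attached through C5-C9 measuring 1.55 Å at the reactant end of the path. The optimised saddle point has C5-C9 measuring 2.14 Å at the transition state. For the breaking bond, the forecast of 2.10 Å for C5-C9 is 0.04 Å shorter than the calculated value and counts as a hit. The other contact of the migrating carbon is found with C5-O3 measuring 1.71 Å, to be set beside C5-O3 measuring 1.36 Å at the product end of the path. The blind forecast of 1.80 Å for C5-O3 at the transition state is 0.09 Å longer than the calculated value and counts as a hit.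

Lengths alone leave open how the bonding is distributed over the ring, and here a convention is needed: by bond order is meant the Wiberg bond order in the IAO basis, by charge the IAO charge, at B3LYP-D3(BJ)/def2-SVP. The two bonds to the migrating carbon show a bond order of 0.51 for C5-O3 at the transition state and a bond order of 0.34 for C5-C9. The two bonds of the framework that change only in order show a bond order of 1.23 for C6-C9 and a bond order of 1.24 for C6-O3. The charges can be followed on the same atoms. The migrating carbon carries 0.42 e on C5 at the reactant end of the path and 0.52 e on C5 at the transition state. The carbon it departs from carries -0.10 e on C9 at the reactant end of the path and -0.24 e on C9 at the transition state.

For the energies, energies are given in electronic energy at M06-2X/def2-TZVP//B3LYP-D3(BJ)/def2-SVP in the gas phase, unless something else is named, and a barrier is counted from the minimum at the reactant end of the path. The two ends of the path are separated by a reaction energy of 25.2 kcal/mol in electronic energy between the minima at the two ends of the path at M06-2X/def2-TZVP//B3LYP-D3(BJ)/def2-SVP in the gas phase. As to the profile between them, the path has a single stage. Two other functionals were applied to the same geometries, and one of them yields a barrier of 71.0 kcal/mol in electronic energy above the minimum at the reactant end of the path at B3LYP-D3(BJ)/def2-SVP in the gas phase. The other yields a barrier of 71.1 kcal/mol in electronic energy above the minimum at the reactant end of the path at ωB97M-V/def2-TZVP//B3LYP-D3(BJ)/def2-SVP in the gas phase. The calculation at the reference level finds a barrier of 71.4 kcal/mol in electronic energy above the minimum at the reactant end of the path at M06-2X/def2-TZVP//B3LYP-D3(BJ)/def2-SVP in the gas phase. Regarding this quantity, the blind forecast of 46.0 kcal/mol for the barrier in electronic energy above the minimum at the reactant end of the path at M06-2X/def2-TZVP//B3LYP-D3(BJ)/def2-SVP in the gas phase lies 25.4 kcal/mol under the calculated value.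

What remains is the position of the saddle point along the path, expressed through the bond orders. For the forming bond, C5-O3 stands at 51% of its change in bond order at the transition state. For the breaking bond, C5-C9 stands at 64% of its change in bond order. In the calculation, on average the two forming and breaking bonds stand at 57% of their change in bond order. On the character of the saddle point, the blind forecast that the transition state would be late does not hold: this is a central transition state.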